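Both paths start from the same structure, `N#CC/[CH:8]=[CH:1]/[O:5][CH2:6][CH:9]=[CH2:3]`, and both end in the same product, `N#CC[C@H:8]([CH2:3][CH:9]=[CH2:6])[CH:1]=[O:5]`; the labelled change is `N#CC/[CH:8]=[CH:1]/[O:5][CH2:6][CH:9]=[CH2:3]>>N#CC[C@H:8]([CH2:3][CH:9]=[CH2:6])[CH:1]=[O:5]`. In the reactant O5 is bonded to C1 and to C6. C1 is doubly bonded to C8, which also bears the cyanomethyl group, and C6 is joined to C9, which is doubly bonded to C3. The six atoms C8, C1, O5, C6, C9 and C3 thus make up an open chain, and its two ends, C8 and C3, are the atoms that have to meet.

One bond forms, C8-C3, and one breaks, O5-C6. In the same step the rest of the chain reorganises: C1-O5 rises to a double bond, C6-C9 rises to a double bond, C8-C1 drops to a single bond, and C9-C3 drops to a single bond. In the product C8 bears the cyanomethyl group, the carbonyl carbon C1 and C3, while C3 is joined to C9, which is doubly bonded to C6. O5 is now bonded to C1 alone.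

This list of changing bonds is the same on both paths. What separates them is the name of the transition state: the reacting atoms form a ring of six atoms on each path, a chair on one and a boat on the other. From here on the discussion concerns those two structures. By bond order is meant the Wiberg bond order in the IAO basis, by charge the IAO charge, at B3LYP-D3(BJ)/def2-SVP. How far have C8-C3 and O5-C6 come at each transition state? How high is each barrier from the common reactant? And what in the two geometries goes along with the gap between those barriers?

Take the chair path. Its optimised saddle point has 2.34 Å for C8-C3 and 1.92 Å for O5-C6 at the chair transition state. The same two bonds are in play on the other path, where the optimised saddle point has 2.44 Å for C8-C3 and 2.02 Å for O5-C6 at the boat transition state. As for where these structures stand along the reaction, the transition state is central in both paths.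

Energies enter at this point, and the level is ωB97M-V/def2-TZVP//B3LYP-D3(BJ)/def2-SVP in the gas phase and the energies are given in electronic energy, unless something else is named; a barrier is counted from the reactant at its lowest located minimum. The two ends of the paths are taken up before the barriers: the reaction energy in electronic energy between the separate, relaxed molecules of the two sides at ωB97M-V/def2-TZVP//B3LYP-D3(BJ)/def2-SVP in the gas phase on the chair path, -19.0 kcal/mol, and that on the boat path, -19.0 kcal/mol, are about the same. Then the barriers themselves: from the chair path to the boat path the barrier in electronic energy above the reactant at its lowest located minimum at ωB97M-V/def2-TZVP//B3LYP-D3(BJ)/def2-SVP in the gas phase goes up by 4.5 kcal/mol, from 32.3 kcal/mol to 36.8 kcal/mol. On these numbers, the chair path is favoured over the boat path, of the paths computed. For the same two saddle points, the barrier in electronic energy above the reactant at its lowest located minimum at B3LYP-D3(BJ)/def2-SVP in the gas phase on the boat path, 30.6 kcal/mol, is higher than that on the chair path, 27.4 kcal/mol.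

What differs between the two structures? Start with the forming bond. C8-C3 at the boat transition state, 2.44 Å, is longer than that bond at the chair transition state, 2.34 Å. Within each structure, which of the two changing bonds has come further? At the chair transition state, C8-C3 is less advanced than O5-C6, and O5-C6 is further along than C8-C3 at the boat transition state. The atom at which the new bond forms can be looked at too: the calculation has C8 with a charge of -0.17 e at the chair transition state beside C8 with a charge of -0.19 e at the boat transition state. For the other atoms of the two changing bonds, the two paths are about the same in the charge on O5, the charge on C6 and the charge on C3, all at the transition state.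

Now the breaking bond. O5-C6 at the chair transition state, 1.92 Å, is shorter than that bond at the boat transition state, 2.02 Å. Does the O5-C6 distance at the transition state go along with the barrier?

In this pair the lower barrier in electronic energy above the reactant at its lowest located minimum at ωB97M-V/def2-TZVP//B3LYP-D3(BJ)/def2-SVP in the gas phase goes with the shorter O5-C6 distance at the transition state.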